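Which bonds change in this step, and which molecules stand on each side of it?

Take the drawing as the starting point: `COCC[CH2:8][C:6](C)(C)[S@:7](C)=[O:5]>>COCC[CH:8]=[C:6](C)C.C[S:7][OH:5]`. The step drawn here, read from left to right, is a sulfoxide syn elimination.

Look at the groups around the reacting atoms of the one reactant, `COCC[CH2:8][C:6](C)(C)[S@:7](C)=[O:5]`. C6 bears two methyl groups and is joined to both S7 and C8. S7 carries a methyl group of its own and a doubly bonded O5, and it is drawn with a defined configuration. C8 is a methylene carbon: one of its hydrogens is H8, and its remaining partner is a two-carbon chain that ends in a methoxy group.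

The right side holds two molecules. One is the alkene `COCC[CH:8]=[C:6](C)C`, in which C8 bears one hydrogen and the methoxy-ended chain, and C6 bears the two methyl groups. The other is `C[S:7][OH:5]`, in which S7 bears a methyl group and a singly bonded O5, and O5 bears the former H8.

H8 passes from C8 to O5: H8-C8 breaks and H8-O5 forms. C6-S7 breaks as well. C8-C6 rises to a double bond.

The energies are electronic, in the gas phase; the geometries come from B3LYP-D3(BJ)/def2-SVP and stay the same at both levels; each reaction energy is taken between the separate, relaxed molecules of the two sides. The reaction energy of this step is 14.3 kcal/mol at B3LYP-D3(BJ)/def2-SVP, 17.1 kcal/mol at B3LYP-D3(BJ)/def2-TZVP, a shift of +2.8 kcal/mol. In this class, with 121 steps counted, the median shift is +4.7 kcal/mol and eight of ten fall between +2.9 kcal/mol and +6.1 kcal/mol; this step is not among those counted; it lies under that span. On a further step of the class, the class's rule gives that step's reaction energy at B3LYP-D3(BJ)/def2-TZVP as the one at B3LYP-D3(BJ)/def2-SVP plus 4.7 kcal/mol, allowing 1.8 kcal/mol, that span's farthest reach from its median; that margin is on the change of level alone. For this step the rule yields 14.3 kcal/mol plus 4.7 kcal/mol, that is 19.0 kcal/mol; the calculation at B3LYP-D3(BJ)/def2-TZVP has 17.1 kcal/mol; the difference, 1.9 kcal/mol, is outside the margin; without the median shift the two values lie 2.8 kcal/mol apart.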